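Bonds to make in `FC(F)(F)c1cccc([N:1]=[N+:2]=[N-:3])c1.CO[C:8](C)=[CH2:4]>>CO[C@@:8]1(C)[N:3]=[N:2][N:1](c2cccc(C(F)(F)F)c2)[CH2:4]1`: N1-C4 and N3-C8, both new. Nothing comes apart entirely, but C4-C8 drops to a single bond and N1-N2 drops to a single bond. As drawn, from left to right, this step is a 1,3-dipolar cycloaddition of an azide to an alkene. Partner A is `[N-:3]=[N+:2]=[N:1]c1cccc(C(F)(F)F)c1`, which bears N1, N2 and N3, and partner B is `[CH2:4]=[C:8](C)OC`, which bears C4 and C8.

Note to self: read the ends of each partner. On partner A, N1 carries the benzene ring, whose trifluoromethyl group stands meta to it, while N3 is the terminal nitrogen, bonded to N2 alone. On partner B, C8 carries a methoxy group and a methyl group, and C4 is a methylene end. N1 goes to C4 and N3 goes to C8, so the new ring has five members: N1, N2, N3, C8 and C4.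

Open questions. The two ends of each partner differ. Do the two new bonds stand at the same point at the saddle? Where does that point lie between reactant and product? Which partner gives electrons? What does bending each partner into shape cost? How high is the climb, and where does the step end?

Geometry comes next. The optimised structure has N1-C4 at 2.15 Å and N3-C8 at 2.18 Å at the transition state. The closed ring has N1-C4 at 1.45 Å at the product end of the path and N3-C8 at 1.50 Å. For progress along each bond, note that the bond orders are of Wiberg's kind, in the IAO basis and the charges are IAO charges, at B3LYP-D3(BJ)/def2-SVP. On the two new bonds, the bond order of N1-C4 at the transition state, 0.33, and that of N3-C8, 0.32, are about the same. On average the two forming bonds stand at 34% of their change in bond order at the transition state, and the saddle point is early. Of the bonds already present, the same structure has a C4-C8 bond order of 1.46 at the transition state, an N1-N2 bond order of 1.37 and an N3-N2 bond order of 2.07. Across the saddle, the calculation has a single imaginary frequency of 362i cm-1, and the path runs in one stage.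

Now the electrons. Partner B has given up 0.15 e of charge at the transition state, and partner A has taken up 0.15 e of charge at the transition state. On the orbital side, the gap from the HOMO of partner A to the LUMO of partner B at B3LYP-D3(BJ)/def2-SVP, 7.6 eV, is larger than the gap from the HOMO of partner B to the LUMO of partner A at B3LYP-D3(BJ)/def2-SVP, 4.5 eV.

For the energies from here on, the level is ωB97M-V/def2-TZVP//B3LYP-D3(BJ)/def2-SVP in the gas phase, the energies are given in free energy (low modes after Grimme, 1 M) and a barrier is counted from the separated molecules, unless something else is named. What does the bending cost? The electronic distortion energy of partner A at B3LYP-D3(BJ)/def2-SVP in the gas phase, 23.9 kcal/mol, is larger than that of partner B, 12.9 kcal/mol. The two bent partners then meet with an electronic interaction energy of -17.2 kcal/mol between the two distorted partners at the transition state at B3LYP-D3(BJ)/def2-SVP in the gas phase.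

How high is the climb? The calculation gives a 39.2 kcal/mol barrier above the separated molecules, in free energy (low modes after Grimme, 1 M) at ωB97M-V/def2-TZVP//B3LYP-D3(BJ)/def2-SVP in the gas phase. Where does the step end? The ring closes with a reaction energy that comes to -12.7 kcal/mol between the separate, relaxed molecules of the two sides, in free energy (low modes after Grimme, 1 M) at ωB97M-V/def2-TZVP//B3LYP-D3(BJ)/def2-SVP in the gas phase.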